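I start with what the drawing tells me. The reactant is `[H]/N=c1\occ[n:3][cH:4]1`, a ring of six atoms holding one oxygen and one nitrogen. N3 is the ring nitrogen. It carries no hydrogen as drawn. C4 is its direct neighbour in the ring and carries H4. On its other side C4 is joined to the ring carbon that bears the exocyclic imine group, and that same carbon is bonded to the ring oxygen. The product is `[NH-]C1=[C+:4][NH:3]C=CO1`. There N3 carries the former H4, C4 is drawn with a formal positive charge, and the exocyclic nitrogen is drawn with a formal negative charge.

The bookkeeping is short. C4-H4 breaks. N3-H4 forms. One hydrogen moves from an atom to its direct neighbour, and no other σ bond forms or breaks.

Now I take in what a forecaster said who saw only these structures. The forecaster reasoned that a hydrogen crossing between two adjacent ring atoms would have to pass through a tight three-centre arrangement. It reasoned that the ring conjugation would suffer there, so the shift should be very costly. The forecaster judged that the charge-separated product would lie well above the neutral reactant, and it expected the barrier to carry that cost as well. On the sequence, the forecaster mistakenly thought that the lone pair of N3, which in fact lies in the ring plane outside the π system, would be tied up in the ring double bond, and inferred that C4-H4 should stretch appreciably before N3 could take up H4. The forecaster concluded that the transition state should be late, because the product was expected to lie high. It pictured no intermediate and no second event, so the path should run in a single stage.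

Now I follow the path itself. I need conventions before any number. For the energies, the level is B3LYP-D3(BJ)/def2-SVP in the gas phase and the energies are given in electronic energy, unless something else is named; a barrier is counted from the minimum at the reactant end of the path. For the bonds, the bond orders are of Wiberg's kind, in the IAO basis and the charges are IAO charges.

I go straight to the top of the path and look at H4 between its two partners. In the calculation, 51% into the stretch of the path in which the bonds change, the electronic energy at B3LYP-D3(BJ)/def2-SVP in the gas phase stands at 87.9 kcal/mol above the minimum at the reactant end of the path; N3-H4 is 1.20 Å long (bond order 0.45), C4-H4 is 1.33 Å long (0.40). Where is the saddle point? The transition state lies at 51% of the stretch of the path in which the bonds change. The climb comes out as a barrier of 87.9 kcal/mol in electronic energy above the minimum at the reactant end of the path at B3LYP-D3(BJ)/def2-SVP in the gas phase. A second level on the same geometries gives a barrier of 86.8 kcal/mol in electronic energy above the minimum at the reactant end of the path at ωB97M-V/def2-TZVP//B3LYP-D3(BJ)/def2-SVP in the gas phase. On the height: the blind forecast of 70.0 kcal/mol for the barrier in electronic energy above the minimum at the reactant end of the path at B3LYP-D3(BJ)/def2-SVP in the gas phase was 17.9 kcal/mol too low. As for where the saddle point sits, the blind forecast that the transition state would be late does not hold: judged by how far the bond changes have come, the transition state is central.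

Next question: how do the two bonds share the stretch? I look at each bond's midpoint. C4-H4 reaches half of its change at 45% of the stretch of the path in which the bonds change. N3-H4 reaches half of its change at 51% of that stretch. The blind forecast that C4-H4 would change before N3-H4 along the path has the numbers leaning in its favour: they put C4-H4 ahead, though not by enough on every measure for a firm call.

Now I move on toward the product end. What I want to see there is how H4 stands with respect to N3 and what is left between it and C4. The computed path shows that 90% into the stretch of the path in which the bonds change, the electronic energy at B3LYP-D3(BJ)/def2-SVP in the gas phase stands at 71.8 kcal/mol above the minimum at the reactant end of the path; N3-H4 is 1.05 Å long (bond order 0.78), C4-H4 is 1.58 Å long (0.07).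

One question remains, the shape of the whole path. Is there a pause or a second event anywhere between the two ends? Regarding the number of stages, the blind forecast that the path would run in one stage holds: along the path the bonds change in one stage.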